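What could the forecaster see? I start there. It had the structures, the bonds that change, the level and the medium. It had no number of the calculation. I begin from the same place, so I read the drawing.

The reaction as drawn is `[CH:9]#[N+:7][CH2-:2].C[C:6]1=[CH:5]C(=O)OC1=O>>C[C@@:6]12C(=O)OC(=O)[C@@H:5]1[CH2:2][N:7]=[CH:9]2`.

As drawn, from left to right, this step is a 1,3-dipolar cycloaddition of a nitrile ylide to an alkene.

Partner A is `[CH:9]#[N+:7][CH2-:2]`, which bears C2, N7 and C9, and partner B is `C[C:6]1=[CH:5]C(=O)OC1=O`, which bears C5 and C6.

I go through partner A atom by atom. C2 is the methylene end and carries the formal negative charge. N7 stands in the middle and carries the formal positive charge. C9 is the other end and bears one hydrogen. Now partner B. It is a five-membered ring with one ring oxygen and two carbonyl groups. C6 bears the methyl group. C5 bears a hydrogen. The ring's double bond joins these two atoms. Two bonds form, C9-C6 and C2-C5. C6-C5 drops to a single bond, and N7-C9 drops from a triple to a double bond. The drawn product has two five-membered rings that share one bond.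

Now the reasoning from the structures alone. The forecaster reasoned that partner A was an electron-rich dipole and that partner B was a strongly electron-poor alkene. It expected the frontier orbitals to match well and the electronic barrier to be very small. It thought the free-energy barrier would come mainly from the loss of translational and rotational freedom when two molecules combine. The forecaster reasoned that C2 should be the most nucleophilic site (probably a mistake, since in a nitrile ylide that is usually the nitrile carbon, here C9) and should attack C5. It expected C2-C5 to be the shorter forming bond at the transition state. It expected C9-C6 to lag and to stay long at the methyl-bearing carbon. The forecaster reasoned that a strongly exothermic ring closure should place the transition state early. It pictured long forming bonds at that point.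

Now the calculation. I want the height of the climb. The level is B3LYP-D3(BJ)/def2-TZVP//B3LYP-D3(BJ)/def2-SVP in the gas phase, the energies are given in free energy (harmonic, 1 M) and a barrier is counted from the separated molecules, unless something else is named. On the geometries optimised at B3LYP-D3(BJ)/def2-SVP, the saddle point's and those of the minima on both sides, the barrier in free energy (harmonic, 1 M) above the separated molecules in the gas phase comes to 7.5 kcal/mol at B3LYP-D3(BJ)/def2-SVP, 7.5 kcal/mol at M06-2X/6-31G(d), 10.2 kcal/mol at ωB97X-D/6-311+G(d,p), 9.7 kcal/mol at ωB97X-D/def2-SVP and 9.4 kcal/mol at B3LYP-D3(BJ)/def2-TZVP. The blind forecast of 10.0 kcal/mol for the barrier in free energy (harmonic, 1 M) above the separated molecules at B3LYP-D3(BJ)/def2-TZVP//B3LYP-D3(BJ)/def2-SVP in the gas phase lies 0.6 kcal/mol over the calculated value and counts as a hit.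

What does the whole step deliver? The calculation has a reaction energy of -44.4 kcal/mol at B3LYP-D3(BJ)/def2-TZVP//B3LYP-D3(BJ)/def2-SVP in the gas phase, in free energy (harmonic, 1 M), between the separate, relaxed molecules of the two sides.

Next I go to the top of the climb. The optimised structure has a single imaginary frequency of 323i cm-1. I look at what that motion does. C9-C6 makes up 54% of the stretching of the two forming bonds in the imaginary mode, and C2-C5 makes up 46% of the stretching of the two forming bonds in the imaginary mode.

I take C9-C6 now. In the computed geometry I find a C9-C6 distance of 2.34 Å at the transition state. The forecast of 2.60 Å for C9-C6 is 0.26 Å longer than the calculated value.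

The other forming bond is C2-C5. There the same structure has a C2-C5 distance of 2.53 Å. The forecast of 2.20 Å for C2-C5 is 0.33 Å shorter than the calculated value.

Set beside each other, C2-C5 at the transition state, 2.53 Å, is longer than C9-C6, 2.34 Å. The forecast that C2-C5 would be the shorter forming bond does not hold. For scale I read a C9-C6 distance of 1.54 Å at the product end of the path and a C2-C5 distance of 1.55 Å.

What did reaching that geometry cost each partner? The electronic distortion energy of partner A at B3LYP-D3(BJ)/def2-SVP in the gas phase, 9.7 kcal/mol, is larger than that of partner B, 4.8 kcal/mol. Opposite that cost I set an electronic interaction energy of -18.7 kcal/mol between the two distorted partners at the transition state at B3LYP-D3(BJ)/def2-SVP in the gas phase.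

Then the charge. The bond orders are of Wiberg's kind, in the IAO basis and the charges are IAO charges, at B3LYP-D3(BJ)/def2-SVP. Partner A has given up 0.24 e of charge at the transition state, and partner B has taken up 0.24 e of charge at the transition state. I go to the atoms. I begin with C9 with a charge of -0.20 e at the reactant end of the path and C9 with a charge of -0.07 e at the transition state. Across from it I note C6 with a charge of 0.01 e at the reactant end of the path and C6 with a charge of -0.02 e at the transition state. At the methylene end I note C2 with a charge of -0.27 e at the reactant end of the path and C2 with a charge of -0.21 e at the transition state. Across from that end I note C5 with a charge of -0.21 e at the reactant end of the path and C5 with a charge of -0.26 e at the transition state.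

Two bonds already present belong here as well. I read C6-C5 with a bond order of 1.52 and N7-C2 with a bond order of 1.48.

The remaining question is the look of the transition state. How far have the forming bonds come? I read C9-C6 with a bond order of 0.24 and C2-C5 with a bond order of 0.21. C9-C6 has covered 24% of the way to its product bond order, and C2-C5 has covered 20% of the way to its product bond order. The two forming bonds have made 22% of their change in bond order on average. Along the path the bonds change in one stage. At the transition state, C9-C6 and C2-C5 are about equally far along. The blind forecast that the transition state would be early holds: the transition state is early. For steps of this kind the more reliable ωB97M-V/def2-TZVP puts the reaction energy about 12 kcal/mol lower than B3LYP-D3(BJ)/def2-TZVP does, which would make it about -56 kcal/mol in free energy for this step.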